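What sits on the reacting atoms before anything moves? The molecule `C/[N+:6]([CH2-:10])=[CH:2]/[C:8](C)=O` carries an acetyl group on C2, two hydrogens on its other end, C10, and a methyl group on N6 between them. The alkyne `FC(F)(F)[C:3]#[CH:7]` has a trifluoromethyl group on C3 and a single hydrogen on C7. Each end of the first molecule can meet either end of the alkyne, and that gives the fork.

On the substituted carbon at substituted carbon path, drawn as `C/[N+:6]([CH2-:10])=[CH:2]/[C:8](C)=O.FC(F)(F)[C:3]#[CH:7]>>C[N:6]1[CH2:10][CH:7]=[C:3](C(F)(F)F)[C@@H:2]1[C:8](C)=O`, C2-C3 forms and C10-C7 forms. On the substituted carbon at unsubstituted carbon path, drawn as `C/[N+:6]([CH2-:10])=[CH:2]/[C:8](C)=[O:5].FC(F)(F)[C:3]#[CH:7]>>C[N:6]1[CH2:10][C:3](C(F)(F)F)=[CH:7][C@@H:2]1[C:8](C)=[O:5]`, C2-C7 forms and C10-C3 forms. In both, C3-C7 drops to a double bond and C2-N6 drops to a single bond. Each product as drawn holds a ring of five atoms. One product has the acetyl and trifluoromethyl groups on neighbouring ring carbons, and the other has one ring carbon between them.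

The drawings give atoms and bonds, and nothing on the energy of either pairing. What would one guess from the structures alone? The forecaster reasoned that the acetyl group would pull density away from C2 and leave C10 as the more nucleophilic end, which is probably a mistake, since in an acyl-stabilised azomethine ylide that end is usually the enolate-like carbon, here C2. It reasoned that the trifluoromethyl group would leave C7 as the more electrophilic alkyne carbon. From those premises, the forecaster judged that joining C10 to C7 and C2 to C3 would be the electronically matched pairing. It judged that this match would outweigh the penalty of neighbouring acetyl and trifluoromethyl groups. The forecaster expected that the substituted carbon at substituted carbon path would have the lower barrier.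

Here the level is ωB97M-V/def2-TZVP//B3LYP-D3(BJ)/def2-SVP in the gas phase, energies are told in electronic energy and a barrier is measured from the separated molecules, save where something else is named. The blind forecast that the substituted carbon at substituted carbon path would have the lower barrier does not hold: the barrier in electronic energy above the separated molecules at ωB97M-V/def2-TZVP//B3LYP-D3(BJ)/def2-SVP in the gas phase on the substituted carbon at unsubstituted carbon path, 0.1 kcal/mol, and that on the substituted carbon at substituted carbon path, 0.2 kcal/mol, are about the same.

What does the gap itself come to? The barrier in electronic energy above the separated molecules at ωB97M-V/def2-TZVP//B3LYP-D3(BJ)/def2-SVP in the gas phase of the substituted carbon at substituted carbon path and that of the substituted carbon at unsubstituted carbon path lie 0.1 kcal/mol apart, which counts as about the same. The substituted carbon at unsubstituted carbon path and the substituted carbon at substituted carbon path lie too close to name a winner.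

With the energies settled, what has to be known next is the state of the new bonds at each saddle point. The bond orders are of Wiberg's kind, in the IAO basis, at B3LYP-D3(BJ)/def2-SVP. Take the pairing of C2 with C3 and C10 with C7: C2-C3 has made 17% of its change in bond order at the transition state of the substituted carbon at substituted carbon path, and C10-C7 has made 22% of its change in bond order. The other pairing puts the same question to C2-C7 and C10-C3: C2-C7 has made 19% of its change in bond order at the transition state of the substituted carbon at unsubstituted carbon path, and C10-C3 has made 22% of its change in bond order. Can these two bonds be told apart in time? At the transition state of the substituted carbon at unsubstituted carbon path, C10-C3 and C2-C7 are about equally far along.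

Do the paths differ once each pair of bonds is averaged? The mean share of their change in bond order that the two forming bonds have made at the transition state of the substituted carbon at unsubstituted carbon path, 21%, and that at the transition state of the substituted carbon at substituted carbon path, 20%, are about the same. And where on the way from reactants to product do the saddle points stand? The transition state is early in both paths.

How evenly does each path share out the work between its two new bonds? The synchronicity at the transition state of the substituted carbon at unsubstituted carbon path, 0.92, is larger than that at the transition state of the substituted carbon at substituted carbon path, 0.86.

Once the ring has closed, what separates the two products? The reaction energy in electronic energy between the separate, relaxed molecules of the two sides at ωB97M-V/def2-TZVP//B3LYP-D3(BJ)/def2-SVP in the gas phase on the substituted carbon at unsubstituted carbon path, -78.8 kcal/mol, and that on the substituted carbon at substituted carbon path, -78.0 kcal/mol, are about the same.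

A sceptic still has to ask what the barriers come to at the level used for the geometries. The barrier in electronic energy above the separated molecules at B3LYP-D3(BJ)/def2-SVP in the gas phase on the substituted carbon at unsubstituted carbon path, -3.1 kcal/mol, and that on the substituted carbon at substituted carbon path, -3.8 kcal/mol, are about the same.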